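Begin with what the forecaster could see: two structures, the bonds that change, the level, the medium and the question asked. What could it not see? Any number from the calculation. Start where it started, with the step as drawn: `C[C:8](=[O:2])[CH:6]=[C:7]=[O:1].COC[C:3](C)=[O:9]>>COC[C@@:3]1(C)[O:2][C:8](C)=[CH:6][C:7](=[O:1])[O:9]1`. The step drawn here, read from left to right, is a [4+2] cycloaddition of an alpha-oxoketene with a carbonyl compound to a 1,3-dioxin-4-one. Partner A is `C[C:8](=[O:2])[CH:6]=[C:7]=[O:1]`, which bears O1, O2, C6, C7 and C8, and partner B is `COC[C:3](C)=[O:9]`, which bears C3 and O9.

Read the drawing with me. Two bonds form, O2-C3 and C7-O9. In the product, O2 links C3 to C8, and O9 links C3 to C7. C3-O9, C8-O2 and C6-C7 each drop to a single bond, and C8-C6 rises to a double bond. The product holds a six-membered ring, which you can count for yourself.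

What would you expect from that drawing alone? The forecaster reasoned that the central ketene carbon C7 would be strongly electrophilic. It expected the lone pair of O9 to reach toward C7 as the dominant event. O2-C3 should lag well behind, because O2 should be a weak nucleophile and C3 should be only moderately electrophilic. How high should the climb be? The forecaster assumed that the complex would already hold the reactive oxygens near the ketene. It judged that a ketone would be less reactive than an aldehyde. The forecaster inferred a figure for the barrier from those two thoughts. At the saddle point it expected a fairly short C7-O9 and a still long O2-C3. Then the forecaster concluded that one bond advanced and one barely begun would place the transition state centrally between reactant and product.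

Now turn to the calculation, and note the ground rules: the level is ωB97M-V/def2-TZVP//B3LYP-D3(BJ)/def2-SVP in the gas phase and the energies are given in electronic energy, unless something else is named; a barrier is counted from the complex of the two partners. Is there a true saddle point on this path? The optimised structure has a single imaginary frequency of 115i cm-1. How high does it stand? The calculation gives a 9.0 kcal/mol barrier in electronic energy above the complex of the two partners at ωB97M-V/def2-TZVP//B3LYP-D3(BJ)/def2-SVP in the gas phase. The blind forecast of 15.0 kcal/mol for the barrier in electronic energy above the complex of the two partners at ωB97M-V/def2-TZVP//B3LYP-D3(BJ)/def2-SVP in the gas phase was 6.0 kcal/mol too high.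

What does the climb cost each partner? You pay 14.4 kcal/mol of electronic energy to distort partner A into its transition-state shape at B3LYP-D3(BJ)/def2-SVP in the gas phase, and you pay 3.1 kcal/mol of electronic energy to distort partner B into its transition-state shape at B3LYP-D3(BJ)/def2-SVP in the gas phase. Against those costs stands an electronic interaction energy of -21.5 kcal/mol between the two distorted partners at the transition state at B3LYP-D3(BJ)/def2-SVP in the gas phase. Which orbital pair lies closer in energy? The gap from the HOMO of partner A to the LUMO of partner B at B3LYP-D3(BJ)/def2-SVP, 6.4 eV, is larger than the gap from the HOMO of partner B to the LUMO of partner A at B3LYP-D3(BJ)/def2-SVP, 5.0 eV. And the far end of the path? There the calculation places a reaction energy of -22.8 kcal/mol in electronic energy between the minima at the two ends of the path at ωB97M-V/def2-TZVP//B3LYP-D3(BJ)/def2-SVP in the gas phase.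

Now look at the two forming bonds at the saddle point, beginning with the one at the ketene carbon. The optimised geometry has C7-O9 at 1.97 Å at the transition state. The forecast of 1.80 Å for C7-O9 was 0.17 Å too short. The other new bond comes in with O2-C3 at 2.31 Å. The forecast of 2.30 Å for O2-C3 was 0.01 Å too short, which counts as a hit. For scale, take C7-O9 at 1.38 Å at the product end of the path and O2-C3 at 1.44 Å.

How far has each bond come? Take the measure first: the bond orders are of Wiberg's kind, in the IAO basis, at B3LYP-D3(BJ)/def2-SVP. The saddle point carries C7-O9 with a bond order of 0.28 at the transition state and O2-C3 with a bond order of 0.11. Among the bonds already in place, you find C3-O9 with a bond order of 1.66 and C7-O1 with a bond order of 2.01. C7-O9 has made 28% of its change in bond order, and O2-C3 has made 12% of its change in bond order. On average the two forming bonds stand at 20% of their change in bond order. The blind forecast that the transition state would be central does not hold: the transition state is early.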